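What can we say about this barrier before anything is computed for this molecule? Let us start with what stands on the whiteboard. One partner is `[H]/[N:1]=[CH:2]/O`, a carbon-nitrogen double bond between N1 and C2, with a hydroxyl group on C2. The second partner is `N[CH:6]=[O:7]`, a carbon-oxygen double bond between C6 and O7, with an amino group on C6. The product is `N[CH:6]1[O:7][CH:2](O)[NH:1]1`, a ring of four atoms in which nitrogen and oxygen alternate with the two carbons.

Reading the drawings side by side, we see what has to happen. C6-N1 forms and O7-C2 forms, two new bonds. C6-O7 drops to a single bond, and C2-N1 drops to a single bond as well. The reacting atoms form a ring of four atoms at the transition state. That is what the structures tell us, and it is enough to look for relatives of this reaction.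

What makes these reactions one class: C6-N1 and O7-C2 form, and C6-O7 and C2-N1 change their bond order; two reactant molecules; the RGD1 data set, computed anew at B3LYP-D3(BJ)/def2-SVP. Nothing else is shared by rule. The numbers of the class are counted over the 34 reactions of this class from the RGD1 data set that we have computed anew, each with a path of our own that joins its two ends.

Before we lean on such a collection, we ask how close it comes to its own members. For that we need a convention for the energies: barriers are counted from the complex of the two partners; unless something else is named they are given in electronic energy, in the gas phase, at ωB97M-V/def2-TZVP//B3LYP-D3(BJ)/def2-SVP. Tested on itself, the card shows a mean absolute error of 10.0 kcal/mol for the card's own estimate of the barrier in electronic energy (the median of the other members), each member left out in turn. As a count of close hits, for 18% of the members the left-out estimate lies within two kcal/mol of the calculated barrier. We keep both numbers in view while we go on.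

Now the anchor itself. Where does the middle of the collection lie? The thirty-four reactions give a median barrier of the class of 41.6 kcal/mol in electronic energy above the complex of the two partners. It is a median, and it is not this reaction's barrier.

What does the card then say for our pair of partners, and how does that stand against the calculation? Here the class card's estimate of 41.2 kcal/mol for the barrier in electronic energy above the complex of the two partners at ωB97M-V/def2-TZVP//B3LYP-D3(BJ)/def2-SVP in the gas phase, made without this reaction, came out 16.8 kcal/mol too low.

The reaction's own path, once traced, has a barrier of 58.0 kcal/mol in electronic energy above the complex of the two partners at ωB97M-V/def2-TZVP//B3LYP-D3(BJ)/def2-SVP in the gas phase. Between its ends we find a reaction energy of 23.2 kcal/mol in electronic energy between the minima at the two ends of the path at ωB97M-V/def2-TZVP//B3LYP-D3(BJ)/def2-SVP in the gas phase. As to where the top lies along the path, the saddle point is central.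

The lengths remain. How wide is the spread of the two forming bonds among the relatives? For the oxygen-carbon contact the collection shows a 10th-percentile O7-C2 length of 1.61 Å at the transition states of the class, a median O7-C2 length of 1.83 Å and a 90th-percentile O7-C2 length of 2.16 Å. For the carbon-nitrogen contact we have a 90th-percentile C6-N1 length of 2.22 Å.

And for this reaction? On the carbon-nitrogen side, the class card's estimate of 1.94 Å for C6-N1 at the transition state, made without this reaction, came out 0.08 Å too short. On the oxygen-carbon side, the class card's estimate of 1.84 Å for O7-C2 at the transition state, made without this reaction, came out 0.06 Å too long. The optimised saddle point itself has C6-N1 at 2.02 Å and O7-C2 at 1.78 Å at the transition state.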